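`O=[C:6]([NH:8]c1ccc(cc1)C(C(F)(F)F)(C(F)(F)F)O)[C@H:3]1c2c([CH2:1][N:7]1[C:4]([C@@H:5]1OC[CH2:9]1)=[O:2])cc(S(C)(=O)=O)cc2`

Start at C4-N7, the bond between the carbonyl carbon C4 and the ring nitrogen N7. Here is the molecule that carries it: `O=[C:6]([NH:8]c1ccc(cc1)C(C(F)(F)F)(C(F)(F)F)O)[C@H:3]1c2c([CH2:1][N:7]1[C:4]([C@@H:5]1OC[CH2:9]1)=[O:2])cc(S(C)(=O)=O)cc2`. The step is a turn around the bond from carbon to nitrogen of a tertiary amide. On the carbonyl side, C4 holds O2 and C5, and C5 belongs to a four-membered ring that contains an oxygen. On the nitrogen side, N7 sits in a five-membered ring fused to a benzene ring that carries a methylsulfonyl group. Its ring neighbours are C1, a methylene carbon, and C3, which bears C6. C6 is the carbonyl carbon of a second amide, whose nitrogen holds H8 and an aryl ring with a fluorinated alcohol group. A neural network potential named OrbMol v2 supplied both energies and geometries. Which group faces O2? At the start C3 stands on the side of O2, and at the end C1 does. How does the turn run? The dihedral angle O2-C4-N7-C1 is about -175° at the start, 53° in the transition structure and about -5° at the end, and the torsion angle O2-C4-N7-C3 is about -10° at the start, -74° at the saddle and about -175° at the end. At the saddle point both groups on N7 lean toward O2, one on each face of the carbonyl plane. What happens along the bond itself? C4-N7 is 1.35 Å at the start, 1.44 Å in the transition structure and 1.36 Å at the end. And the carbonyl? C4-O2 is 1.23 Å at the start, 1.20 Å in the transition state and 1.21 Å at the end. What does N7 do? At the saddle point the sum of the three bond angles at N7 comes to about 340°; it is 359° at the start and 360° at the end. Does H8 stay beside O2? At the start H8···O2 is 1.9 Å, at the saddle point 3.5 Å, at the end 5.6 Å. Does anything else move? A turn about C4-C5 comes with the motion: at the transition state the dihedral angle N7-C4-C5-C9 comes to -48°; it is about -170° at the start and about 75° at the end. A turn about C3-C6 comes with the motion. What does the whole motion cost? The scale is gas-phase electronic energy, from the first minimum. The molecule pays a climb of 25.7 kcal/mol to the saddle point. The path was traced from one initial conformer. The second minimum sits 8.7 kcal/mol above the first. OrbMol v2 mimics ωB97M-V in def2-TZVPD. The end point then needs 17.0 kcal/mol for the reverse step. Just one of the two ways over the top was followed.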